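`CO[C:6]1=[C:1](OC)[C@H:3](OC(F)(F)F)[C:9]1=O`

A methoxy group sits on C6 and another on C1, the two carbons of the ring double bond. C3, next to C1, carries one hydrogen and a trifluoromethoxy group. C9, the carbonyl carbon, lies between C3 and C6. The reactant is a four-membered ring ketone. The reaction as drawn is `CO[C:6]1=[C:1](OC)[C@H:3](OC(F)(F)F)[C:9]1=O>>CO[C:6](/[C:1](OC)=[CH:3]/OC(F)(F)F)=[C:9]=O`. The step drawn here, read from left to right, is an electrocyclic ring opening of a cyclobutenone to a vinylketene. C9-C3 breaks, and C1-C3 rises to a double bond; C9-C6 rises to a double bond, and C6-C1 drops to a single bond.

The forecaster pictured one concerted conrotatory motion of the ring with no intermediate, and it concluded that the path would run in one stage. The methoxy groups on C6 and C1 should feed their lone pairs into the developing pi systems and should lower the barrier somewhat. The outward-rotating oxygen on C3 should ease the opening, but the forecaster argued that the trifluoromethyl group would drain much of its donor ability. The forecaster guessed a barrier height from these substituent effects. The forecaster reasoned that the loss of the conjugated cyclic enone would offset part of the gain from opening the ring, and that the low intrinsic stability of ketenes would do the same. It concluded that the reaction should be close to thermoneutral or mildly uphill, and that the transition state would be central.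

For the path, what follows is electronic energy at B3LYP-D3(BJ)/def2-SVP in the gas phase wherever nothing else is named, with each barrier counted from the minimum at the reactant end of the path. By bond order is meant the Wiberg bond order in the IAO basis. Along the path the bond to read is C9-C3: 3% into the stretch of the path in which the bonds change, the electronic energy at B3LYP-D3(BJ)/def2-SVP in the gas phase stands at 9.8 kcal/mol above the minimum at the reactant end of the path; C9-C3 is 1.63 Å long (bond order 0.83).

Where does the transition state lie? The transition state lies at 61% of the stretch of the path in which the bonds change. At that point C9-C3 is again the bond to read: 61% into the stretch of the path in which the bonds change, the electronic energy at B3LYP-D3(BJ)/def2-SVP in the gas phase stands at 27.1 kcal/mol above the minimum at the reactant end of the path; C9-C3 is 2.26 Å long (bond order 0.31).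

How high is this saddle point? The calculation gives a 27.1 kcal/mol barrier in electronic energy above the minimum at the reactant end of the path at B3LYP-D3(BJ)/def2-SVP in the gas phase. Beside it stands a 31.4 kcal/mol barrier in electronic energy above the minimum at the reactant end of the path at ωB97M-V/def2-TZVP//B3LYP-D3(BJ)/def2-SVP in the gas phase. The blind forecast of 26.0 kcal/mol for the barrier in electronic energy above the minimum at the reactant end of the path at B3LYP-D3(BJ)/def2-SVP in the gas phase lies 1.1 kcal/mol under the calculated value and counts as a hit. As for the position of the saddle point, the blind forecast that the transition state would be central does not hold: judged by how far the bond changes have come, the transition state is late.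

Then C9-C3 once more: 100% into the stretch of the path in which the bonds change, the electronic energy at B3LYP-D3(BJ)/def2-SVP in the gas phase stands at 23.2 kcal/mol above the minimum at the reactant end of the path; C9-C3 is 2.67 Å long (bond order 0.10). At 100% of that stretch the path is not yet at its end: the energy there lies 2.7 kcal/mol above the minimum at the product end of the path. The computed step has a 20.5 kcal/mol reaction energy in electronic energy between the minima at the two ends of the path at B3LYP-D3(BJ)/def2-SVP in the gas phase. At this level and between these minima, the step is further uphill than the blind forecast of close to thermoneutral or mildly uphill.

How many stages does the path have? The blind forecast that the path would run in one stage holds: the path has a single stage.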